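Question: for the ring-forming step `CC(=O)/[CH:3]=[CH:6]/[CH:8]=[CH2:1].COC(=O)[CH:5]=[O:9]>>COC(=O)[C@@H:5]1[CH2:1][CH:8]=[CH:6][C@H:3](C(C)=O)[O:9]1`, how high is the barrier, and how does that number move when the level of theory is changed on the same set of structures?

Answer. Start with the groups on the reacting atoms. In `CC(=O)/[CH:3]=[CH:6]/[CH:8]=[CH2:1]` the chain C1, C8, C6, C3 carries two conjugated double bonds; C1 is an unsubstituted methylene end, and C3 bears an acetyl group. In `COC(=O)[CH:5]=[O:9]` the aldehyde carbon C5 is doubly bonded to O9 and bears a methyl ester group. In the product `COC(=O)[C@@H:5]1[CH2:1][CH:8]=[CH:6][C@H:3](C(C)=O)[O:9]1` C1 is joined to C5 and C3 to O9. Two bonds form: C1-C5 is a new bond between carbons and C3-O9 is a new bond from carbon to oxygen. C1-C8 drops to a single bond, C6-C3 drops to a single bond and C5-O9 drops to a single bond, while C8-C6 rises to a double bond. The acetyl group and the ester group end up on the two ring carbons next to O9. At the saddle point the reacting atoms form a ring of six atoms, and its shape is endo.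

The saddle point and the minima on both sides were optimised at B3LYP-D3(BJ)/def2-SVP in the gas phase; each other level is a single point on those structures. What is open? How high is the barrier at the geometry's own level? What does each of the other levels give for it? Which way does each change of level move it?

A convention comes before any number: energies are given in electronic energy at B3LYP-D3(BJ)/def2-SVP in the gas phase, unless something else is named, and a barrier is counted from the separated molecules.

For the barriers, keeping the structures of the saddle point and of the minima on both sides as B3LYP-D3(BJ)/def2-SVP gave them, the barrier in electronic energy above the separated molecules in the gas phase is 14.1 kcal/mol at B3LYP-D3(BJ)/def2-SVP, 14.0 kcal/mol at B3LYP-D3(BJ)/6-31G(d), 16.2 kcal/mol at M06-2X/6-31G(d), 16.6 kcal/mol at M06-2X/def2-SVP, 11.9 kcal/mol at PBE0-D3(BJ)/def2-SVP and 17.6 kcal/mol at ωB97X-D/def2-SVP.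

The reaction energies get their own paragraph. The geometry's own level yields a reaction energy in electronic energy between the separate, relaxed molecules of the two sides at B3LYP-D3(BJ)/def2-SVP in the gas phase that comes to -29.8 kcal/mol. With the other basis set comes a reaction energy in electronic energy between the separate, relaxed molecules of the two sides at B3LYP-D3(BJ)/6-31G(d)//B3LYP-D3(BJ)/def2-SVP in the gas phase that comes to -28.1 kcal/mol. The next level returns a reaction energy in electronic energy between the separate, relaxed molecules of the two sides at M06-2X/6-31G(d)//B3LYP-D3(BJ)/def2-SVP in the gas phase that comes to -36.8 kcal/mol. Beside it stands a reaction energy in electronic energy between the separate, relaxed molecules of the two sides at M06-2X/def2-SVP//B3LYP-D3(BJ)/def2-SVP in the gas phase that comes to -38.2 kcal/mol. Then there is a reaction energy in electronic energy between the separate, relaxed molecules of the two sides at PBE0-D3(BJ)/def2-SVP//B3LYP-D3(BJ)/def2-SVP in the gas phase that comes to -38.8 kcal/mol. The remaining level has a reaction energy in electronic energy between the separate, relaxed molecules of the two sides at ωB97X-D/def2-SVP//B3LYP-D3(BJ)/def2-SVP in the gas phase that comes to -35.9 kcal/mol.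

Now the shifts, in the same order of levels. In electronic energy in the gas phase, the change from B3LYP-D3(BJ)/def2-SVP to B3LYP-D3(BJ)/6-31G(d)//B3LYP-D3(BJ)/def2-SVP moves the barrier, counted from the separated molecules, by 0.1 kcal/mol, which counts as about the same. In electronic energy in the gas phase, the change from B3LYP-D3(BJ)/def2-SVP to M06-2X/6-31G(d)//B3LYP-D3(BJ)/def2-SVP raises the barrier, counted from the separated molecules, by 2.1 kcal/mol. In electronic energy in the gas phase, the change from B3LYP-D3(BJ)/def2-SVP to M06-2X/def2-SVP//B3LYP-D3(BJ)/def2-SVP raises the barrier, counted from the separated molecules, by 2.5 kcal/mol. In electronic energy in the gas phase, the change from B3LYP-D3(BJ)/def2-SVP to PBE0-D3(BJ)/def2-SVP//B3LYP-D3(BJ)/def2-SVP lowers the barrier, counted from the separated molecules, by 2.2 kcal/mol. In electronic energy in the gas phase, the change from B3LYP-D3(BJ)/def2-SVP to ωB97X-D/def2-SVP//B3LYP-D3(BJ)/def2-SVP raises the barrier, counted from the separated molecules, by 3.5 kcal/mol.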